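Bonds to make and break in `C[CH:3](C)[O:9][CH:1](O)[OH:4]>>O[CH:1]=[O:9].C[CH:3](C)[OH:4]`: C3-O4 forms, C3-O9 breaks and C1-O4 breaks. A class means here the same pattern of bonds that form, break or change their order, between the same elements; its members are steps of two public data sets, computed anew.

The starting material is a single small molecule, and no second molecule takes part. Its centre is C1, a carbon that bears one hydrogen and three oxygens. The first of these oxygens is O4, which carries a hydrogen and is a hydroxyl oxygen. The second belongs to another hydroxyl group, one with no label on its oxygen. The third is O9, the bridging oxygen, which links C1 to C3. C3 is the central carbon of an isopropyl group: it bears one hydrogen and two methyl groups. The bonds from C3 to those methyl groups stay as drawn, and no bond to hydrogen changes anywhere in the step.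

The two oxygens trade places in a sense: O4 parts from C1 and ends up on C3, and O9 parts from C3 and stays on C1. At the saddle point, C1, O4, C3 and O9 form a ring of four atoms. One molecule comes apart into two. In the first product, formic acid, C1-O9 rises to a double bond, and C1 keeps its hydrogen and the unlabelled hydroxyl group. In the second product, isopropanol, the new bond C3-O4 gives C3 a hydroxyl group, with O4 still carrying its hydrogen.

On geometries from B3LYP-D3(BJ)/def2-SVP throughout: electronic energies in the gas phase, with barriers from the minimum at the reactant end of the path. This step's barrier is 71.9 kcal/mol at M06-2X/def2-TZVP and 66.9 kcal/mol at ωB97M-V/def2-TZVP: it moves by -5.0 kcal/mol. Over 112 steps of the class, computed alike, that change has a median of -3.6 kcal/mol; its middle eight tenths run from -5.0 kcal/mol to -2.8 kcal/mol: this step lies at the lower edge of that span. For a next step of this class computed alike: add the class's median to the barrier at M06-2X/def2-TZVP and allow for 1.4 kcal/mol: in eight of ten or more of these steps the sum lay that near the barrier at ωB97M-V/def2-TZVP. On this step itself 71.9 kcal/mol with the median added gives 68.3 kcal/mol, 1.4 kcal/mol from the 66.9 kcal/mol at ωB97M-V/def2-TZVP: within that allowance; with nothing added the two barriers lie 5.0 kcal/mol apart; this step is one of the 112 steps counted.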